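Start with the frontier orbital energies of the two molecules in this step: `COC(=O)[CH:2]=[N+:8]=[N-:6].C/[CH:7]=[N:5]/C>>COC(=O)[C@@H:2]1[N:8]=[N:6][N:5](C)[C@H:7]1C`. The step drawn here, read from left to right, is a 1,3-dipolar cycloaddition of a diazo compound to an imine. Partner A is `COC(=O)[CH:2]=[N+:8]=[N-:6]`, which bears C2, N6 and N8, and partner B is `C/[CH:7]=[N:5]/C`, which bears N5 and C7. For partner A the calculation places the HOMO of partner A at -6.8 eV at B3LYP-D3(BJ)/def2-SVP and the LUMO of partner A at -2.0 eV at B3LYP-D3(BJ)/def2-SVP. Partner B has the HOMO of partner B at -6.7 eV at B3LYP-D3(BJ)/def2-SVP and the LUMO of partner B at 0.1 eV at B3LYP-D3(BJ)/def2-SVP. Which pair of orbitals lies closest? The gap from the HOMO of partner B to the LUMO of partner A at B3LYP-D3(BJ)/def2-SVP, 4.7 eV, is smaller than the gap from the HOMO of partner A to the LUMO of partner B at B3LYP-D3(BJ)/def2-SVP, 6.9 eV.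

Now read the drawing. Partner A is a chain of three atoms, C2, N8 and N6, with the ester group on C2, a formal plus charge on N8 and a formal minus charge on N6. Partner B has a double bond between C7 and N5, and a methyl group sits on each of these two atoms. What has to happen? Two new bonds form, C2-C7 and N6-N5, and a ring of five atoms closes. In the drawing, C2-N8 drops to a single bond, and so does C7-N5. That leaves you with three questions. How far have these bonds come at the transition state? Which way does charge move? How high is the climb?

Take the geometry. The saddle point, with a single imaginary frequency of 478i cm-1, shows lengths of 2.07 Å for C2-C7 and 2.08 Å for N6-N5 at the transition state. To follow the bonds you need one convention: the bond orders are of Wiberg's kind, in the IAO basis and the charges are IAO charges, at B3LYP-D3(BJ)/def2-SVP. On that scale, C2-C7 stands at 46% of its change in bond order at the transition state, and N6-N5 stands at 33% of its change in bond order. What about the two bonds losing order? The structure has a C2-N8 bond order of 1.13 and a C7-N5 bond order of 1.48. So where on the path are you? On average the two forming bonds stand at 39% of their change in bond order, and this is an early transition state.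

And the charge? Partner A has given up 0.05 e of charge at the transition state, and partner B has taken up 0.05 e of charge at the transition state. Look at one atom on its own: the calculation pairs C2 with a charge of -0.28 e at the reactant end of the path with C2 with a charge of -0.18 e at the transition state.

Now for energies. Unless something else is named, an energy here is an enthalpy at ωB97M-V/def2-TZVP on geometries from B3LYP-D3(BJ)/def2-SVP in the gas phase, and a barrier is counted from the complex of the two partners. What does it cost to bend each partner into shape? The electronic distortion energy of partner A at B3LYP-D3(BJ)/def2-SVP in the gas phase, 29.0 kcal/mol, is larger than that of partner B, 12.0 kcal/mol. Once the two are bent, they meet with an electronic interaction energy of -20.7 kcal/mol between the two distorted partners at the transition state at B3LYP-D3(BJ)/def2-SVP in the gas phase. How high is the step, then? The calculation gives a 29.0 kcal/mol barrier in enthalpy above the complex of the two partners at ωB97M-V/def2-TZVP//B3LYP-D3(BJ)/def2-SVP in the gas phase. And where does it end? The path closes with a -13.3 kcal/mol reaction energy in enthalpy between the minima at the two ends of the path at ωB97M-V/def2-TZVP//B3LYP-D3(BJ)/def2-SVP in the gas phase.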